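Start with what sits on the reacting atoms in this step: `C1C[C:6]([CH:2]=[CH2:4])=[CH:8]C1.COC[CH:1]=[S:5]>>COC[C@@H:1]1[C@H:8]2CCC[C:6]2=[CH:2][CH2:4][S:5]1`. As drawn, from left to right, this step is a hetero-Diels-Alder reaction of a diene with a thiocarbonyl compound.

Take the diene. What is it? A cyclopentene ring with a vinyl group on it. The ring's double bond is C8-C6, and the vinyl group on C6 runs through C2 to C4. At its two outer carbons you see a contrast: C8 is a ring carbon with one hydrogen, and C4 is a methylene end. And the other partner? A small thiocarbonyl molecule, with C1 double-bonded to S5. C1 carries one hydrogen and the methoxymethyl group, and S5 carries nothing further.

What stands on the product side? One molecule, with a six-membered sulfur ring fused to the five-membered carbon ring. Which bonds are new? Two bonds form: C8-C1 and C4-S5. Which are gone? No pair of atoms comes apart. You can read the rest from the double bonds. C1-S5 drops to a single bond. C8-C6 drops to a single bond, and C2-C4 drops to a single bond as well. C6-C2 rises to a double bond. The new ring shares C8-C6 with the five-membered ring. C1 and C8 are stereocentres in the product, each with its configuration drawn.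

Both reaction energies are differences between the separate, relaxed molecules of the two sides, product side less reactant side; a single level serves throughout, B3LYP-D3(BJ)/def2-SVP in the gas phase, for geometries and harmonic frequencies too; in this class two molecules become one; 298.15 K, every species an ideal gas at 1 atm; the entropy term means minus the temperature times the entropy of the product side less that of the reactant side, so lost entropy shows as a plus. A correction of +18.3 kcal/mol leads from this step's reaction energy of -42.3 kcal/mol in electronic energy to -24.0 kcal/mol in free energy. The entropy term alone comes to +15.0 kcal/mol: the product is one molecule where two moved and turned freely, and that motion is now vibration; what is left of the correction, +3.3 kcal/mol, is zero-point energy and thermal enthalpy. Class aside, over 30,148 computed steps in which two molecules become one, none larger than 28 non-hydrogen atoms, the correction has a median of +18.1 kcal/mol, and four in five lie between +16.0 kcal/mol and +19.8 kcal/mol; without a class to go by, the rule by the count of molecules gives the estimate: the electronic reaction energy plus 18.1 kcal/mol, with a margin of 2.1 kcal/mol. That margin comes from the classes counted, most of them cycloadditions, and does not hold for every class: many steps that join two molecules add only about 15 kcal/mol. In this one class 160 steps are counted: median correction +17.9 kcal/mol, four fifths of them between +16.9 kcal/mol and +18.9 kcal/mol; the step told here stands inside that range. The class's own rule puts the reaction energy in free energy of a further step of the class at its electronic reaction energy plus 17.9 kcal/mol, margin 1.0 kcal/mol, which is that range's greatest distance from the median and holds at least four in five of the counted corrections; what the margin covers is the correction's spread, not the error of a reaction energy. The rule by the count of molecules, worked on this step, gives -24.2 kcal/mol where the calculation has -24.0 kcal/mol: 0.2 kcal/mol apart, inside that rule's margin of 2.1 kcal/mol. By the class's median, -42.3 kcal/mol plus 17.9 kcal/mol, the estimate for this step is -24.4 kcal/mol: a gap of 0.4 kcal/mol to the computed -24.0 kcal/mol, inside the class's margin of 1.0 kcal/mol; here the rule by the count of molecules comes nearer.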